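`CC[C@@H:3](CC(=O)OC)[C:1](=O)[CH:2]=[N+:4]=[N-:8]`

On one side of the carbonyl carbon C1 stands C2, a diazo carbon bearing one hydrogen; on the other stands C3, a stereocentre bearing a hydrogen, an ethyl group and a methylene arm that ends in a methyl ester. The reaction as drawn is `CC[C@@H:3](CC(=O)OC)[C:1](=O)[CH:2]=[N+:4]=[N-:8]>>CC[C@@H:3](CC(=O)OC)[CH:2]=[C:1]=O.[N:4]#[N:8]`. The step drawn here, read from left to right, is a Wolff rearrangement. The reactant, `CC[C@@H:3](CC(=O)OC)[C:1](=O)[CH:2]=[N+:4]=[N-:8]`, is a single neutral molecule, an acyclic diazoketone: N4 carries a formal positive charge and N8 a formal negative charge, and C2-N4 and N4-N8 are both drawn as double bonds. C1 carries its carbonyl oxygen and is drawn with single bonds to C2 and to C3. Two bonds break in the step, C2-N4 and C3-C1, and one forms, C3-C2. That new bond rearranges the carbon skeleton, with C3 attached to C2 in the product and no longer attached to C1. C1-C2 rises to a double bond, which gives the ketene `CC[C@H:3]([CH:2]=[C:1]=O)CC(=O)OC`, where C1 bears the oxygen and C2 bears C3 and its hydrogen. N4-N8 rises to a triple bond in the departing dinitrogen, `N#N`, and both formal charges are gone. The ethyl group, the methylene arm and the ester group are drawn unchanged, and neither side of the equation contains a ring. C3 stays a stereocentre: its hydrogen, ethyl group and methylene arm remain in place, C2 is written where C1 stood, and the drawn sense of chirality is the same. Electronic energies in the gas phase, barriers from the reactant at its lowest located minimum; both levels on geometries from B3LYP-D3(BJ)/def2-SVP. From B3LYP-D3(BJ)/def2-SVP to B3LYP-D3(BJ)/def2-TZVP this step's barrier goes from 41.9 kcal/mol to 36.4 kcal/mol: by -5.5 kcal/mol. The 101 steps of its class computed alike show -5.7 kcal/mol in the median for that change, eight of ten between -6.2 kcal/mol and -4.9 kcal/mol: this step lies inside that span. The barrier at B3LYP-D3(BJ)/def2-SVP with the class's median added came within 0.8 kcal/mol of the barrier at B3LYP-D3(BJ)/def2-TZVP in eight of ten or more of these steps: allow for as much on a next step of the class. This step's own sum, 36.2 kcal/mol, misses its barrier at B3LYP-D3(BJ)/def2-TZVP by 0.2 kcal/mol: within the allowance; taken as it is, the barrier at B3LYP-D3(BJ)/def2-SVP misses that at B3LYP-D3(BJ)/def2-TZVP by 5.5 kcal/mol; this step is itself among the 101 steps counted.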